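Let us put the step on the board: `C1C[C:5](=[CH2:8])[C:4]1=[CH2:7].c1coc(C[CH:2]=[O:6])c1>>c1coc(C[C@H:2]2[CH2:7][C:4]3=[C:5](CC3)[CH2:8][O:6]2)c1`.

The forecaster reasoned that the carbonyl group of the aldehyde would act as a two-atom partner toward a four-carbon diene. It reasoned that the small ring would lock the two double bonds in the cisoid arrangement that ring closure needs.

The step drawn here, read from left to right, is a hetero-Diels-Alder reaction of a diene with a heterodienophile.

Partner A is `[CH2:7]=[C:4]1CC[C:5]1=[CH2:8]`, which bears C4, C5, C7 and C8, and partner B is `[O:6]=[CH:2]Cc1ccco1`, which bears C2 and O6.

We read off the drawing what has to change. C7-C2 forms and C8-O6 forms, and a new six-membered ring closes. C4-C5 rises to a double bond, while C7-C4, C5-C8 and C2-O6 each drop to a single bond. The four-membered ring of partner A stays intact.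

The forecaster judged the carbon-oxygen double bond a poor partner next to an activated alkene. It reasoned that the absence of an acid should cost energy, and that the locked diene should keep the barrier beneath what an acyclic diene would demand. The forecaster inferred a figure for the barrier from these opposing thoughts.

The forecaster reasoned that the two new bonds should be unequal. It expected the nucleophilic end C7 to attack the electron-poor carbonyl carbon C2, and it expected the distance from C8 to O6 to stay distinctly longer than the C7-C2 distance at the transition state. The forecaster concluded that the transition state should sit near the middle of the path.

Now to the calculation, and to our terms for its energies: the level is ωB97M-V/def2-TZVP//B3LYP-D3(BJ)/def2-SVP in the gas phase, the energies are given in electronic energy and a barrier is counted from the separated molecules, unless something else is named. This step's numbers are for its exo transition state, which lies above the endo one. The path runs in one stage.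

What does it cost to bring the two molecules into the shape of the saddle point? Here the 26.6 kcal/mol of electronic energy to distort partner A, the 18.3 kcal/mol of electronic energy to distort partner B and the electronic interaction energy of -26.2 kcal/mol between them add up to the barrier of 18.7 kcal/mol in electronic energy above the separated molecules at B3LYP-D3(BJ)/def2-SVP in the gas phase.

Now the height of the barrier. Level after level on the same structures (the saddle point and the minima on both sides, from B3LYP-D3(BJ)/def2-SVP), the barrier in electronic energy above the separated molecules in the gas phase reads 18.7 kcal/mol at B3LYP-D3(BJ)/def2-SVP, 17.6 kcal/mol at B3LYP-D3(BJ)/6-31G(d), 24.3 kcal/mol at M06-2X/def2-TZVP, 19.1 kcal/mol at PBE0-D3(BJ)/def2-TZVP and 24.3 kcal/mol at ωB97M-V/def2-TZVP. The blind forecast of 23.0 kcal/mol for the barrier in electronic energy above the separated molecules at ωB97M-V/def2-TZVP//B3LYP-D3(BJ)/def2-SVP in the gas phase turned out 1.3 kcal/mol too low, which counts as a hit.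

Across the saddle point comes a reaction energy of -24.7 kcal/mol at ωB97M-V/def2-TZVP//B3LYP-D3(BJ)/def2-SVP in the gas phase, in electronic energy, between the separate, relaxed molecules of the two sides.

We go back to the geometry of the saddle point and take the new carbon-carbon bond. The optimised structure has C7-C2 at 2.02 Å at the transition state. The forecast of 2.05 Å for C7-C2 turned out 0.03 Å too long, which counts as a hit.

At the other new bond the calculation has C8-O6 at 2.02 Å. The forecast of 2.35 Å for C8-O6 turned out 0.33 Å too long.

For scale, we write up C7-C2 at 1.55 Å at the product end of the path and C8-O6 at 1.42 Å.

How far along is the whole reorganisation at the saddle point? Bond orders are Wiberg bond orders in the IAO basis and charges are IAO charges, at B3LYP-D3(BJ)/def2-SVP. We write a bond order of 0.50 for C7-C2 at the transition state beside a bond order of 0.36 for C8-O6. The bonds of the diene stand with a bond order of 1.36 for C4-C5, a bond order of 1.38 for C7-C4 and a bond order of 1.45 for C5-C8. The old carbonyl bond has a bond order of 1.42 for C2-O6.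

We also follow the electrons between the molecules: partner A has given up 0.23 e of charge at the transition state, and partner B has taken up 0.23 e of charge at the transition state.

Then we measure the progress of each new bond. C7-C2 has covered 51% of the way to its product bond order at the transition state, and C8-O6 has covered 38% of the way to its product bond order. On average the two forming bonds stand at 44% of their change in bond order. The calculation assigns the saddle point a synchronicity of 0.85 at the transition state. The blind forecast that the transition state would be central holds: the transition state is central.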